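`CC(C)/[CH:4]=[S+:1]/[O-:8].c1cc([C:5]#[CH:6])ccn1>>CC(C)[C@H:4]1[S:1][O:8][CH:6]=[C:5]1c1ccncc1`

`CC(C)/[CH:4]=[S+:1]/[O-:8].CC(C)(C)[C:5]#[CH:6]>>CC(C)[C@H:4]1[S:1][O:8][CH:6]=[C:5]1C(C)(C)C`

Each of the two reactions drawn here, read from left to right, is a 1,3-dipolar cycloaddition of a sulfine (a thiocarbonyl oxide) to an alkyne.

One thing differs between the two structures: the group on C5 of the alkyne, a pyridine ring in the 4-pyridyl member and a tert-butyl group in the tert-butyl member. The sulfine is the same molecule in both. C4 carries one hydrogen and an isopropyl group and is double-bonded to S1; S1 is formally positive and is bonded to O8, which is formally negative. Each alkyne is terminal, with a triple bond between C5 and C6 and the hydrogen on C6. In the 4-pyridyl member, C5 is joined to the ring carbon para to the ring nitrogen. In the tert-butyl member, C5 is joined to a quaternary carbon bearing three methyl groups. Two bonds form in both members: C4-C5 and O8-C6. As drawn, no bond breaks. C4-S1 drops to a single bond, and C5-C6 is a double bond in the product. The varied group therefore sits directly on an atom that takes on a new bond. Each product has a five-membered ring of C4, S1, O8, C6 and C5, with the isopropyl group on C4, a stereocentre as drawn.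

Both kinds of energy rest on the geometries computed at B3LYP-D3(BJ)/def2-SVP, and the harmonic frequencies are computed there too; either member's barrier starts from the separated molecules; the level B3LYP-D3(BJ)/def2-SVP and the gas phase apply to every barrier here; two barriers that lie 1.0 kcal/mol or less apart count as too close to call; 298.15 K and 1 atm, ideal gas, are the conditions of the free energies; at the saddle point the two molecules move as one: of two molecules' translation and rotation only one molecule's is left, and the free energy counts that loss where the electronic energy does not.

In electronic energy the barrier is 8.4 kcal/mol for the 4-pyridyl member and 14.9 kcal/mol for the tert-butyl member: the 4-pyridyl member has the lower barrier, by 6.5 kcal/mol.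

For the 4-pyridyl member the barrier in free energy is 21.6 kcal/mol, for the tert-butyl member it is 28.8 kcal/mol; the gap is 7.2 kcal/mol, and the lower barrier is the 4-pyridyl member's.

The barriers move by +13.2 kcal/mol for the 4-pyridyl member and by +13.9 kcal/mol for the tert-butyl member between electronic energy and free energy; the tert-butyl member's barrier less the 4-pyridyl member's makes a gap of +6.5 kcal/mol before the change and of +7.2 kcal/mol after, a move of 0.7 kcal/mol.

With 562 pairs of 457 reactions of this class counted, 13.5 kcal/mol is the median size of a barrier's move and 0.4 kcal/mol that of a gap's; eight of ten gaps move by 0.7 kcal/mol or less; of the 276 pairs whose gap is called in electronic energy, the order in free energy is the same in 221, the reverse in none and too close to call in 55; this pair is one of those counted.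

As for a further pair of this class, the gap in free energy is usually found within 0.7 kcal/mol of the gap in electronic energy; a single barrier is another matter: its median move, 13.5 kcal/mol, is at least twice the gap's, 0.4 kcal/mol; what is counted is what the change of the kind of energy does to a pair's gap, not the error of the harmonic treatment.

Worked on this pair: a move of 0.7 kcal/mol, within the allowance of 0.7 kcal/mol; the pair's order holds: the 4-pyridyl member has the lower barrier in electronic energy and in free energy.

How often such an estimate holds was counted on some computed cases of the class; for further cases it may hold less often.

A basis as small as def2-SVP describes oxidised sulfur poorly. With the geometries unchanged, a better level, ωB97M-V/def2-TZVP, gives electronic barriers of 19.9 kcal/mol for the 4-pyridyl member and 25.9 kcal/mol for the tert-butyl member.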